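Notes to self on the ring closure of `[CH:3]#[N+:1][NH-:9]` with `C/[CH:8]=[CH:6]/C(=O)OCC`. Two new bonds have to be made: C3-C8 forms, and N9-C6 forms. No bond is marked as breaking outright. Labelled, the partners are `[CH:3]#[N+:1][NH-:9]` and `CCOC(=O)/[CH:6]=[CH:8]/C`, and the product is `CCOC(=O)[C@@H:6]1[NH:9][N:1]=[CH:3][C@H:8]1C`.

Reading the structures. In the small partner, C3 is the terminal carbon, triply bonded as drawn to the positively charged N1, and N1 carries the negatively charged N9 on its other side. In the ester partner, C6 is the alkene carbon next to the ester group and C8 is the alkene carbon that bears the methyl group. In the product, C3-N1 drops to a double bond and C8-C6 drops to a single bond. The product ring as drawn is C6, N9, N1, C3, C8, so it has five members, with the ester group still on C6 and the methyl group still on C8. At the transition state the reacting atoms form a ring of five atoms, and the ester carbonyl group is s-cis to the reacting C8-C6 double bond.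

Questions I want answered as I walk the path. Where do the atoms stand, and what is the energy, at the reactant end of the stretch in which the bonds change? How high is the barrier, and where along that stretch does the transition state lie? Do the two new bonds change together or one after the other? Does the path have one stage or two? And where do the two new bonds stand at the product end?

Conventions, so I do not confuse myself later: energies are given in electronic energy at B3LYP-D3(BJ)/def2-SVP in the gas phase, unless something else is named, and a barrier is counted from the complex of the two partners. Also, the bond orders are of Wiberg's kind, in the IAO basis and the charges are IAO charges.

Start at the reactant end, and look at the two gaps that have to close, carbon to carbon and nitrogen to carbon. 3% into the stretch of the path in which the bonds change, the electronic energy at B3LYP-D3(BJ)/def2-SVP in the gas phase stands at 7.1 kcal/mol above the complex of the two partners; C3-C8 is 2.65 Å long (bond order 0.07), N9-C6 is 2.76 Å long (0.04).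

Next thing to look at is the top of the profile. For the path itself the calculation finds a barrier in electronic energy above the complex of the two partners at B3LYP-D3(BJ)/def2-SVP in the gas phase that comes to 11.4 kcal/mol. A single-point check on the same geometries yields a barrier in electronic energy above the complex of the two partners at ωB97M-V/def2-TZVP//B3LYP-D3(BJ)/def2-SVP in the gas phase that comes to 12.3 kcal/mol. As for its position, the transition state lies at 31% of the stretch of the path in which the bonds change. On the same question, judged by how far the bond changes have come, the transition state is early.

Now the sequence of the two new bonds. Along the path N9-C6 lags behind C3-C8. To pin that down with positions: C3-C8 is half changed at 43% of the stretch of the path in which the bonds change, and N9-C6 is half changed at 59% of that stretch. On the overall form of the profile, the path runs in one stage.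

Finally the product end. What to check here is the pair of ring bonds again, the carbon-carbon one and the nitrogen-carbon one, along with the energy against the starting complex. 98% into the stretch of the path in which the bonds change, the electronic energy at B3LYP-D3(BJ)/def2-SVP in the gas phase stands at 40.3 kcal/mol below the complex of the two partners; C3-C8 is 1.52 Å long (bond order 0.98), N9-C6 is 1.64 Å long (0.88).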